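Which bonds have to be made and broken in `C[N+:8]([C-:4](c1cc(F)cc(F)c1)[CH:2]=[CH2:7])=[CH2:5]>>C[N:8]1[C:4](c2cc(F)cc(F)c2)=[CH:2][CH2:7][CH2:5]1`, and what margin belongs on a further step of the same class? The step drawn here, read from left to right, is a 1,5-electrocyclisation of a C-vinyl azomethine ylide. The bond to be made is C5-C7, and no pair of bonded atoms comes apart in the drawing. The reactant is an open chain running C5, N8, C4, C2, C7, with a methylene carbon at each end. N8 carries the formal positive charge and is double-bonded to C5. C4 carries the formal negative charge, and C2 and C7 make up the vinyl group attached to it. A methyl group is attached to N8. C4 also bears a difluorophenyl group, with fluorine at both meta positions. C5 and C7, the two carbons that meet, each carry two hydrogens and no other substituent. The product is neutral and has no formal charges. It contains a five-membered ring of one nitrogen and four carbons. The ring runs N8, C4, C2, C7, C5 and closes back on N8. On this side, N8-C5 drops to a single bond, C2-C7 drops to a single bond, and C4-C2 rises to a double bond. The geometries come from B3LYP-D3(BJ)/def2-SVP and stay the same at both levels; reaction energies are differences between the reactant and the product, each at its lowest located minimum; the energies are electronic, in the gas phase. This step's reaction energy is -38.1 kcal/mol at B3LYP-D3(BJ)/def2-SVP and -35.8 kcal/mol at B3LYP-D3(BJ)/def2-TZVP, a shift of +2.3 kcal/mol. Within the class, over 124 counted steps, shifts run from +2.3 kcal/mol to +3.9 kcal/mol in eight cases of ten, with a median of +2.9 kcal/mol; this step is among those counted and lies at the lower end of that span. For a further step of this class, add 2.9 kcal/mol to the value at B3LYP-D3(BJ)/def2-SVP, and the result estimates its reaction energy at B3LYP-D3(BJ)/def2-TZVP, usually to within 1.0 kcal/mol, as far as that span reaches from the median; it is the shift's spread that the margin measures: how near either level comes to the true value is another matter. Applied to this step, the rule turns -38.1 kcal/mol into -35.2 kcal/mol (plus 2.9 kcal/mol); at B3LYP-D3(BJ)/def2-TZVP the calculation gives -35.8 kcal/mol, a gap of 0.6 kcal/mol, inside the margin.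

How often such an estimate holds was counted on some computed cases of the class; for further cases it may hold less often.

This step's reaction energy is better taken from ωB97M-V/def2-TZVP, which on the same geometries gives -46.2 kcal/mol.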